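What barrier does this step have in two kinds of calculation, where does it stand among the steps of its class, and what allowance belongs to a next step of that class?

Take the drawing slowly and look at what sits on the reacting atoms: in `N=[C:2]=[CH2:1].[H]/N=[C:6](/C#N)[NH2:3]>>[H]/N=[C:2](/[CH2:1]/[C:6](C#N)=N\[H])[NH2:3]`, C6 bears a cyano group, an imine nitrogen and the amino nitrogen N3, while C2 bears an imine nitrogen and stands next to the methylene end C1. Sorted by what happens to the bonds, this step stands with steps that start from two molecules, from a public data set, recomputed alike, in which likewise a carbon-carbon bond forms, a carbon-nitrogen bond forms, a carbon-nitrogen bond breaks and a carbon-carbon double bond becomes a single bond. Membership goes by the changing bonds and by which of them share an atom, not by what else the molecules bear; the largest member has 10 non-hydrogen atoms.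

The molecule `[CH2:1]=[C:2]=N` is the parent ketenimine, with C2 double-bonded to C1 and to its nitrogen. The partner `[H]/N=[C:6](\[NH2:3])C#N` is a cyano-substituted amidine. The new bond C1-C6 forms between the methylene end and the amidine carbon. The bond C2-N3 forms as well, and C6-N3 breaks, and N3 passes from C6 to C2. The bond C1-C2 drops to a single bond. At the saddle point, C1, C2, N3 and C6 make up a ring of four atoms. In the product `[H]/N=[C:2](\[NH2:3])[CH2:1]/[C:6](C#N)=N\[H]`, C1 is a methylene link between C2 and C6. C2 now bears the amino group and the imine nitrogen, a new amidine unit, and C6 now bears C1, the cyano group and its imine nitrogen.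

On geometries from B3LYP-D3(BJ)/def2-SVP throughout: electronic energies in the gas phase, with barriers from the separated molecules. This step's barrier is 45.3 kcal/mol at B3LYP-D3(BJ)/def2-SVP and 50.5 kcal/mol at ωB97M-V/def2-TZVP: it moves by +5.2 kcal/mol. Eight of ten of the 217 steps of its class computed alike show a move between +2.1 kcal/mol and +5.5 kcal/mol, with a median of +3.7 kcal/mol: this step lies inside that span. For a next step computed alike expect the barrier at ωB97M-V/def2-TZVP within 1.8 kcal/mol of its barrier at B3LYP-D3(BJ)/def2-SVP plus the class's median: of the steps counted, eight of ten or more bear that out. Taken as it is, this step's barrier at B3LYP-D3(BJ)/def2-SVP misses the one at ωB97M-V/def2-TZVP by 5.2 kcal/mol; the sum with the median, 49.0 kcal/mol, is 1.5 kcal/mol off, within the allowance. This step is itself among the 217 steps counted.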